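`c1cc([C:7]#[N+:4][S-:8])ccc1C1CC1.C[CH:2]=[CH2:3]`

We start with the bonds on the board: C7-C3 and S8-C2 have to be made in the step we write out here, `c1cc([C:7]#[N+:4][S-:8])ccc1C1CC1.C[CH:2]=[CH2:3]>>C[C@H:2]1[S:8][N:4]=[C:7](c2ccc(C3CC3)cc2)[CH2:3]1`. Take the left-hand partner, `[S-:8][N+:4]#[C:7]c1ccc(C2CC2)cc1`. C7 carries the benzene ring with its cyclopropyl group in the para position and is triple-bonded to N4; N4 bears the formal positive charge and S8, at the end of the chain, the formal negative one. The other partner is `[CH2:3]=[CH:2]C`, where C2 carries the methyl group and C3 is the methylene end of the double bond. The new bonds join C3 to C7 and C2 to S8. What about bonds to break? On the drawing, neither partner loses a bond outright. C7-N4 is a triple bond on the left and a double bond on the right, and C3-C2 drops to a single bond. The product, `C[C@@H:2]1[CH2:3][C:7](c2ccc(C3CC3)cc2)=[N:4][S:8]1`, has a five-membered ring made of C2, S8, N4, C7 and C3.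

As drawn, from left to right, this step is a 1,3-dipolar cycloaddition of a nitrile sulfide to an alkene.

Now let us put our questions on the board. How high is the barrier, and how much energy does the step release? And how far does each number differ when we leave the structures alone and change only the level?

The saddle point and the minima on both sides were optimised at B3LYP-D3(BJ)/def2-SVP in the gas phase, and each other level here is a single point on those geometries. Unless something else is named, an energy here is an electronic energy at B3LYP-D3(BJ)/def2-SVP in the gas phase, and a barrier is counted from the separated molecules. For the climb to the saddle point, the calculation finds a barrier of 5.3 kcal/mol in electronic energy above the separated molecules at B3LYP-D3(BJ)/def2-SVP in the gas phase. For the step from end to end, we have a reaction energy in electronic energy between the separate, relaxed molecules of the two sides at B3LYP-D3(BJ)/def2-SVP in the gas phase that comes to -44.5 kcal/mol.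

Next on the board is B3LYP/6-31G(d). What does it make of the saddle point? Here we read a barrier of 13.3 kcal/mol in electronic energy above the separated molecules at B3LYP/6-31G(d)//B3LYP-D3(BJ)/def2-SVP in the gas phase. The two ends of the step are separated by a reaction energy in electronic energy between the separate, relaxed molecules of the two sides at B3LYP/6-31G(d)//B3LYP-D3(BJ)/def2-SVP in the gas phase that comes to -37.0 kcal/mol. In electronic energy in the gas phase, the change from B3LYP-D3(BJ)/def2-SVP to B3LYP/6-31G(d)//B3LYP-D3(BJ)/def2-SVP raises the barrier, counted from the separated molecules, by 8.1 kcal/mol.

Then we turn to the remaining name, ωB97X-D/def2-TZVP, again as a single point on those geometries. What height does the saddle point take now? The computed value is a barrier of 11.4 kcal/mol in electronic energy above the separated molecules at ωB97X-D/def2-TZVP//B3LYP-D3(BJ)/def2-SVP in the gas phase. For the step from end to end, we now write down a reaction energy in electronic energy between the separate, relaxed molecules of the two sides at ωB97X-D/def2-TZVP//B3LYP-D3(BJ)/def2-SVP in the gas phase that comes to -48.6 kcal/mol. In electronic energy in the gas phase, the change from B3LYP-D3(BJ)/def2-SVP to ωB97X-D/def2-TZVP//B3LYP-D3(BJ)/def2-SVP raises the barrier, counted from the separated molecules, by 6.1 kcal/mol.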